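`C/[CH:9]=[CH:5]/c1ccccc1Cl.C[C:4](=[O:3])[O:8][OH:1]`

C9 carries a methyl group. C5 carries a benzene ring with a chlorine at the ortho position, and C5 and C9 share the double bond. In the other molecule O1 holds H1 and is bonded to O8. O8 sits on C4, the carbonyl carbon, whose double bond goes to O3. The whole step as drawn is `C/[CH:9]=[CH:5]/c1ccccc1Cl.C[C:4](=[O:3])[O:8][OH:1]>>C[C@H:9]1[C@H:5](c2ccccc2Cl)[O:1]1.C[C:4]([OH:3])=[O:8]`.

I read off the changes. C9-O1 and C5-O1 form. O1-O8 breaks, and O1-H1 breaks. H1-O3 forms. C9-C5 drops to a single bond, C4-O3 drops to a single bond, and O8-C4 rises to a double bond. One product holds a three-membered ring with one oxygen in it. The other product is acetic acid.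

As drawn, from left to right, this step is an epoxidation of an alkene by a peracid (the Prilezhaev reaction).

What height should I look for? The forecaster reasoned that the transferred oxygen would act as an electrophile. It reasoned that a double bond with two substituents would be moderately activated. The aryl group should stabilize the partial positive charge on C5. The methyl group on C9 should donate inductively. The chlorine should raise the barrier slightly. The forecaster reasoned that a weak oxygen-oxygen bond and a pi bond would give way to two strong carbon-oxygen sigma bonds. It concluded that the products would lie below the reactants.

Now I need energies. Unless the sentence names something else, read every energy as electronic energy at ωB97M-V/def2-TZVP on geometries from B3LYP-D3(BJ)/def2-SVP in the gas phase and every barrier as measured from the separated molecules.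

The climb comes out as a 23.0 kcal/mol barrier at ωB97M-V/def2-TZVP//B3LYP-D3(BJ)/def2-SVP in the gas phase, in electronic energy, above the separated molecules. The blind forecast of 15.0 kcal/mol for the barrier in electronic energy above the separated molecules at ωB97M-V/def2-TZVP//B3LYP-D3(BJ)/def2-SVP in the gas phase came out 8.0 kcal/mol too low.

I take that number as my base and go through the kinds of energy. With zero-point energy I get a 22.8 kcal/mol barrier at ωB97M-V/def2-TZVP//B3LYP-D3(BJ)/def2-SVP in the gas phase, in electronic energy with zero-point energy, above the separated molecules. Enthalpy gives a 22.9 kcal/mol barrier at ωB97M-V/def2-TZVP//B3LYP-D3(BJ)/def2-SVP in the gas phase, in enthalpy, above the separated molecules. Free energy gives a 33.8 kcal/mol barrier at ωB97M-V/def2-TZVP//B3LYP-D3(BJ)/def2-SVP in the gas phase, in free energy (harmonic, 1 atm), above the separated molecules.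

Low modes are the next choice. The treatment after Grimme gives each vibration an entropy between that of a harmonic oscillator and that of a free rotor, closer to the rotor the softer the vibration, while zero-point energy and enthalpy stay harmonic. With it I get a 35.6 kcal/mol barrier at ωB97M-V/def2-TZVP//B3LYP-D3(BJ)/def2-SVP in the gas phase, in free energy (low modes after Grimme, 1 atm), above the separated molecules.

The standard state comes next. The harmonic treatment now gives a 31.9 kcal/mol barrier at ωB97M-V/def2-TZVP//B3LYP-D3(BJ)/def2-SVP in the gas phase, in free energy (harmonic, 1 M), above the separated molecules. The Grimme treatment gives a 33.7 kcal/mol barrier at ωB97M-V/def2-TZVP//B3LYP-D3(BJ)/def2-SVP in the gas phase, in free energy (low modes after Grimme, 1 M), above the separated molecules.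

So far my zero has been the two molecules apart. The two partners also form a complex at the reactant end of the path, and I move the zero there. That gives a 28.1 kcal/mol barrier at ωB97M-V/def2-TZVP//B3LYP-D3(BJ)/def2-SVP in the gas phase, in electronic energy, above the complex of the two partners. In free energy I get a 28.4 kcal/mol barrier at ωB97M-V/def2-TZVP//B3LYP-D3(BJ)/def2-SVP in the gas phase, in free energy (harmonic, 1 M), above the complex of the two partners.

How far apart do the two zeros lie? Counted from the complex of the two partners the barrier in electronic energy at B3LYP-D3(BJ)/def2-SVP in the gas phase is 7.4 kcal/mol higher than counted from the separated molecules. The depth of the complex is no sharp number here: in a double-zeta basis close partners borrow each other's basis functions, and that lowers both the complex and the transition state by a few kcal/mol against the separated molecules.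

That settles the count. Now I turn to where the step leads.

The path ends with a -55.5 kcal/mol reaction energy at ωB97M-V/def2-TZVP//B3LYP-D3(BJ)/def2-SVP in the gas phase, in electronic energy, between the minima at the two ends of the path. The double-zeta geometry level gives a -55.3 kcal/mol reaction energy at B3LYP-D3(BJ)/def2-SVP in the gas phase, in electronic energy, between the minima at the two ends of the path. The free molecules give a -51.7 kcal/mol reaction energy at ωB97M-V/def2-TZVP//B3LYP-D3(BJ)/def2-SVP in the gas phase, in electronic energy, between the separate, relaxed molecules of the two sides. The blind forecast of -52.0 kcal/mol for the reaction energy in electronic energy between the separate, relaxed molecules of the two sides at ωB97M-V/def2-TZVP//B3LYP-D3(BJ)/def2-SVP in the gas phase came out 0.3 kcal/mol too low, which counts as a hit.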